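We begin at the whiteboard with the rings: a benzene ring carrying two adjacent hydroxy groups is bonded directly to a thiadiazole ring, and that thiadiazole reaches through an amide link, a methylene group and an ether oxygen to a phenyl ring. Here is the drawing: `[CH2:5]([C:4]([NH:1][c:6]1nnc(s1)-c1ccc(c(c1)O)O)=[O:3])Oc1ccccc1`

We read the moving part as the bond C4-N1, which joins the carbonyl carbon to the nitrogen holding H1 and the thiadiazole carbon C6. The motion is a rotation about the bond from carbon to nitrogen of an N-aryl amide. We follow that turn from one minimum, across a saddle point, and on to a second minimum. Structures and energies rest on OrbMol v2, which is a neural network potential. Before any of those numbers, we retell a blind forecast made from the drawing alone.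

The forecaster saw a secondary amide whose nitrogen also carried an electron-poor thiadiazole ring, and reasoned that this ring competed for the nitrogen lone pair and weakened the partial double bond. On its own, that pulled the barrier below that of an ordinary amide. The forecaster then gave the start extra stabilisation, with O3 in an attractive contact with the ring sulfur and H1 pointing towards the phenoxy oxygen on C5. Both contacts were lost during rotation, which offset much of the ring's effect. The end form, with H1 beside O3 and the ring pushed towards C5, gave up the normal preference for the anti arrangement and added crowding against the methylene group, though some conjugation might survive. At the saddle point, the forecaster pictured the lone pair out of conjugation with the carbonyl, a pyramidalising nitrogen and a stretched C4-N1.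

Now we turn to the calculation. The potential was built to copy ωB97M-V in def2-TZVPD. We take the energies first. The measure is gas-phase electronic energy, from the starting form. The path crosses a saddle point 17.3 kcal/mol above the start. The barrier comes from one initial conformer. The second minimum sits 6.3 kcal/mol above the first. The finish faces a barrier of 11.0 kcal/mol for the way back. We set the forecast beside these figures. The forecast of 17.0 kcal/mol for the barrier turned out 0.3 kcal/mol too low. On the end minus the start the forecaster said 7.0 kcal/mol, which is 0.7 kcal/mol too high.

Next we walk the atoms around the axis on the board. The side of O3 is held by C6 at the outset and by H1 at the finish. At the top C6 and H1 straddle the carbonyl plane and lean toward O3. We write the torsions together: the dihedral angle O3-C4-N1-H1 reads 64° at the top, against about 180° at the outset and about 10° at the finish, and the torsion O3-C4-N1-C6 is about -5° at the outset, -63° at the top and about 175° at the finish. Then we list the bonds and the nitrogen. C4-N1 is 1.37 Å at the outset, 1.46 Å at the top and 1.39 Å at the finish. The sum of the three bond angles at N1 is 360° at the outset, about 340° at the top and 358° at the finish. Around the carbonyl carbon we add two entries: C4-O3 comes to 1.19 Å at the top, against 1.21 Å at the outset and 1.20 Å at the finish, and C4-C5 goes from 1.53 Å through 1.51 Å at the top to 1.53 Å. The group joined through N1-C6 turns as well, and the benzene ring with its hydroxy groups travels along with the thiadiazole. Just one of the two paths over the top was calculated. We finish with the forecast for the axis itself. The guess for the axis at the transition state, 1.44 Å, came out 0.02 Å too short.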